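Note to self: start with what sits on the reacting atoms, straight from the drawing: `c1ccc([C:4]2=[CH:3][CH:6]=[CH:5]CC2)cc1.N#C[C:9]#[CH:8]>>N#C[C:9]1=[CH:8][C@@:4]2(c3ccccc3)CC[C@@H:5]1[CH:6]=[CH:3]2`. The step drawn here, read from left to right, is a Diels-Alder reaction with an alkyne as the dienophile.

The diene is `[CH:6]1=[CH:5]CC[C:4](c2ccccc2)=[CH:3]1`, a six-membered carbon ring whose double bonds C3-C4 and C5-C6 are joined through C6-C3. Its reacting ends are C4 and C5: C4 carries the phenyl group and no hydrogen, while C5 carries one hydrogen. The alkyne is `[CH:8]#[C:9]C#N`, with C9-C8 as its triple bond. C9 carries the cyano group and C8 carries one hydrogen.

The product side is one molecule, `N#C[C:9]1=[CH:8][C@:4]2(c3ccccc3)[CH:3]=[CH:6][C@H:5]1CC2`, a bicyclic diene with C4 and C5 as its bridgeheads. Two bonds form. C5-C9 forms, joining the diene end with the hydrogen to the alkyne carbon with the cyano group. C4-C8 forms, joining the diene end with the phenyl group to the alkyne carbon with the hydrogen. No drawn bond breaks. C3-C4 drops to a single bond, and C5-C6 drops to a single bond. C6-C3 rises to a double bond. C9-C8 drops to a double bond. The reacting atoms form a ring of six: C4, C3, C6, C5, C9, C8. On the product side, C8 stands between the phenyl-bearing C4 and the cyano-bearing C9. C4 and C5 are drawn there as stereocentres.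

The geometries, the harmonic frequencies and the energies all come from one level, B3LYP-D3(BJ)/def2-SVP in the gas phase; the class is one in which two molecules become one; both reaction energies are taken between the separate, relaxed molecules of the two sides, the reactant side's energy being taken off the product side's; free energies are for ideal gases at 298.15 K, each species at 1 atm. For this step the calculation gives a reaction energy of -49.2 kcal/mol in electronic energy and of -32.6 kcal/mol in free energy: its correction is +16.6 kcal/mol. The entropy term alone comes to +13.6 kcal/mol: the product is one molecule where two moved and turned freely, and that motion is now vibration; beside the entropy term stands +3.0 kcal/mol of zero-point energy and thermal enthalpy. For the 22,021 computed steps of whatever class in which two molecules become one, the largest with 28 non-hydrogen atoms, the corrections centre on a median of +18.1 kcal/mol, with four in five between +16.1 kcal/mol and +19.7 kcal/mol; for a similar step of a class not counted here: add 18.1 kcal/mol to its electronic reaction energy; margin 2.0 kcal/mol. That count is mostly of cycloadditions, though, and a whole class of any kind can lie outside its margin, often at about 15 kcal/mol. Counting this class alone, 121 steps give a median correction of +16.6 kcal/mol, four in five between +15.6 kcal/mol and +19.0 kcal/mol; the step told here stands inside that range. For a further step of the class: add 16.6 kcal/mol to its electronic reaction energy to obtain the one in free energy; margin 2.4 kcal/mol, that range's farthest reach from its median; what the margin covers is the correction's spread, not the error of a reaction energy. On this step, by the count of molecules alone, -49.2 kcal/mol plus 18.1 kcal/mol gives -31.1 kcal/mol, 1.5 kcal/mol from the computed -32.6 kcal/mol: inside the count's margin of 2.0 kcal/mol. With the class's median, -49.2 kcal/mol plus 16.6 kcal/mol, the estimate for this step, -32.6 kcal/mol, meets the computed value to the tenth; on this step the class's rule is the closer of the two.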